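The question is how high the barrier of the step `C1(NC(c2c[n:2]c3c(C)cccc3c2O)=O)CCCCC1.[CH3:6][Br:7]>>C1CC(CCC1)NC(c1c[n+:2](c2c(c1O)cccc2C)[CH3:6])=O.[Br-:7]` is, and which number that phrase means. N2-C6 forms and C6-Br7 breaks. N2 is the ring nitrogen of the substrate, and C6 is the methyl carbon of the bromomethane. In the product N2 bears a formal positive charge and Br7 is a bromide anion. The change drawn is a halide displacement at carbon by the ring nitrogen of a pyridine-type ring. Two things are open. How high does the saddle point stand in each kind of energy, and from which zero is its height read?

The answer keeps to one convention, which is the setting: gas-phase electronic energy, with barriers counted from the separated molecules, if nothing else is said. The source of the coordinates and energies is a neural network potential named OrbMol v2. The calculation gives the step a barrier of 30.6 kcal/mol above the isolated molecules, in electronic energy. The path was traced from one starting conformer.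

What does a change in the kind of energy do to this figure? The next kind available here is free energy, and it comes with a special treatment of soft vibrations. In the treatment of low modes after Grimme, the entropy of each vibration lies between that of a harmonic oscillator and that of a free rotor, the softer vibrations lying closer to the rotor, while zero-point energy and enthalpy stay harmonic. Free energy (low modes treated after Grimme, 1 atm and 298 K) in place of electronic energy raises the barrier measured from the separated molecules by 13.3 kcal/mol. The step then carries a barrier of 43.9 kcal/mol above the separate molecules, in free energy.

From where is the barrier counted? The second zero available is the pair that the substrate and the bromomethane form. For that zero the calculation yields a barrier of 35.4 kcal/mol above the two partners' complex, in electronic energy. The electronic barrier is 4.8 kcal/mol higher from the two partners' complex than from the isolated molecules. The free-energy counterpart is a barrier of 37.5 kcal/mol above the complex of both partners, in free energy. The potential imitates ωB97M-V/def2-TZVPD.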